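The ring of five atoms in which the bonds change at the saddle point of this step takes three atoms from one partner and two from the other: `COC(=O)[CH:4]=[N+:3]=[N-:9].C[C:7]#[C:5]Br>>COC(=O)[C@H:4]1[N:3]=[N:9][C:7](C)=[C:5]1Br`.

The drawing alone settles a good deal. The diazo ester offers the chain C4, N3, N9, with a hydrogen and the ester group on C4, a formal positive charge on N3 and a formal negative charge on N9. The alkyne offers C5, which bears bromine, and C7, which bears a methyl group, and these two carbons share a triple bond. In the product C4 is joined to C5 and N9 is joined to C7, so the two ends of the chain have met the two ends of the triple bond and a five-membered ring is closed. No atom leaves. Two bonds form and none breaks. Of the five bonds in the product ring, two are new and three were already present in the partners. The pairing is fixed as drawn: the carbon with the ester group is tied to the carbon with bromine, and the terminal nitrogen to the carbon with the methyl group. The ester group, the bromine and the methyl group stay on their carbons throughout. C4 keeps its hydrogen and becomes a ring carbon with four single bonds, a stereocentre drawn as one configuration. The product carries no formal charges.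

The saddle point that connects these structures has the ester's carbonyl group s-cis to the reacting C4-N3 double bond. How high does it stand?

Energies are electronic, at B3LYP-D3(BJ)/def2-SVP; the barrier is counted from the complex of the two partners; each number in a solvent rests on single points at the gas-phase geometries and is set against the gas phase; 0.5 kcal/mol or less counts as about the same.

For this saddle point, with its s-cis carbonyl group, the calculation finds a barrier of 23.8 kcal/mol in the gas phase.

The conductor-like model lowers the barrier by 0.2 kcal/mol in acetonitrile and lowers it by 0.1 kcal/mol in toluene: both count as about the same as in the gas phase.

SMD lowers the barrier by 1.1 kcal/mol in acetonitrile and lowers it by 0.8 kcal/mol in toluene.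

Between the conductor-like model and SMD the barrier differs most for acetonitrile: by 0.9 kcal/mol, SMD's being the lower.

By charge is meant the IAO charge.

The labelled atoms are C4, N3 and N9 of the diazo ester and C5 and C7 of the alkyne; at them C4-C5 and N9-C7 form, C4-N3 drops to a single bond, C5-C7 is drawn triple in the alkyne and double in the product, and N3-N9 is drawn double on both sides.

At the transition state the labelled atoms bear 0.22 e less charge, signs aside, than at the reactant end of the path.

Take 100 steps computed alike whose labelled atoms bear over 0.10 e less charge, signs aside, at the transition state: acetonitrile in the conductor-like model lowers the barrier in 31 of them, leaves it about the same in 36 and raises it in 33; this step is among the 36 with about the same barrier; in SMD acetonitrile lowers this step's barrier.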